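What bonds change in this step, and where does its barrier stand among the steps of its class? The reactant `[H]/[N:2]=[CH:9]/[C:5](C(=O)O)([NH2:1])[CH2:7]C` has a carboxylic acid group, an amino group and an ethyl group on C5, and C5 is joined to the imine carbon C9; the product is `[H]/[N:1]=[C:5](\C(=O)O)[CH:9]([NH2:2])[CH2:7]C`. By its class are meant the steps of two public data sets, computed anew, that share its pattern of bonds formed, broken and changed in order between the same elements.

C5 bears no hydrogen: its four neighbours are the carboxyl carbon, N1, C7 and C9. The amino nitrogen N1 bears two hydrogens, one of them H1. C7 is the methylene carbon of the ethyl group, and the methyl end of that group stands outside the reacting atoms. C9 bears one hydrogen and a double bond to N2, and N2 bears one hydrogen of its own.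

Two bonds form and two break. The ethyl group passes from C5 to the neighbouring carbon: C7-C5 breaks and C9-C7 forms, with C7 carrying its methyl group across. A hydrogen passes between the two nitrogens: N1-H1 breaks and N2-H1 forms. Two further bonds change order: C5-N1 rises to a double bond, and C9-N2 drops to a single bond. At the saddle point the reacting atoms form a ring of six atoms, running N1, H1, N2, C9, C7, C5 and back to N1. In the product C5 bears the carboxylic acid group and the double bond to N1, which has one hydrogen; C9 bears the ethyl group, one hydrogen and the amino nitrogen N2, which now has two hydrogens.

The geometries come from B3LYP-D3(BJ)/def2-SVP; the barriers, electronic energies in the gas phase, count from the minimum at the reactant end of the path. +0.9 kcal/mol: by so much this step's barrier moves from M06-2X/def2-TZVP, 54.7 kcal/mol, to ωB97M-V/def2-TZVP, 55.6 kcal/mol. The class's own record, 42 steps computed alike: a median move of +0.7 kcal/mol, eight of ten from -0.6 kcal/mol to +1.6 kcal/mol: this step lies inside that span. A next step of this class computed alike: its barrier at M06-2X/def2-TZVP plus the class's median, give or take 1.3 kcal/mol, is what to expect at ωB97M-V/def2-TZVP: it held in eight of ten or more of these steps. For this step the sum is 55.4 kcal/mol and the barrier at ωB97M-V/def2-TZVP 55.6 kcal/mol: 0.2 kcal/mol apart, within the allowance; without the median added the miss is 0.9 kcal/mol; this step is one of the 42 steps counted.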